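Trust nothing yet but the drawing: `C[C:6](C)=[N+:8](C1OCCO1)[BH3-:7]>>C[CH:6](C)[N:8](C1OCCO1)[BH2:7]`. On the left, B7 carries H7 and two further hydrogens and is bonded to N8. N8 stands doubly bonded to C6, which carries two methyl groups. The remaining group is a five-membered ring with two oxygen atoms, joined through the carbon that lies between them. As drawn, N8 bears a formal positive charge and B7 a formal negative one. On the right, the former H7 sits on C6, B7 keeps its two other hydrogens, and no atom bears a formal charge. So H7-C6 forms and B7-H7 breaks, while C6-N8 drops to a single bond. C6 goes from three neighbours to four, B7 from four to three, and N8 has three in both structures. The methyl groups and the ring stand unchanged in the drawing. B7 and C6 are both bonded to N8, so H7 crosses between two neighbours of one atom.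

As drawn, from left to right, this step is a hydride shift from boron to carbon in the Lewis adduct of a borane and an imine. The step starts from the Lewis adduct of the borane and the imine, and the B-N bond stays; this calculation treats that adduct alone, in the gas phase.

A hydrogen drawn on one atom and then on another tells nothing of what the move costs. The drawing gives bonds; energies have to come from the calculation. Here energies are given in electronic energy at B3LYP-D3(BJ)/def2-SVP in the gas phase, unless something else is named, and a barrier is counted from the minimum at the reactant end of the path. Likewise, the bond orders are of Wiberg's kind, in the IAO basis and the charges are IAO charges. Along the path the bonds change in one stage.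

H7 must leave B7 and reach C6. Where does the transition state lie? The transition state comes at 12% of the stretch of the path in which the bonds change. And how far have the bond changes come there? Judged by how far the bond changes have come at the transition state, 11% on average (under 40% early, over 60% late), the transition state is early; the per cent of the stretch says where it lies on the way, which is another measure. How high does that transition state stand? The calculation finds a barrier in electronic energy above the minimum at the reactant end of the path at B3LYP-D3(BJ)/def2-SVP in the gas phase that comes to 21.4 kcal/mol. Beside it stands a barrier in electronic energy above the minimum at the reactant end of the path at ωB97M-V/def2-TZVP//B3LYP-D3(BJ)/def2-SVP in the gas phase that comes to 19.7 kcal/mol.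

Now check the two bonds to H7 directly. What lengths and bond orders do H7-C6 and B7-H7 have at a sample point on the path? At 26% of the stretch of the path in which the bonds change the electronic energy at B3LYP-D3(BJ)/def2-SVP in the gas phase is 20.2 kcal/mol above the minimum at the reactant end of the path, with H7-C6 at 1.70 Å (bond order 0.22), B7-H7 at 1.29 Å (0.66). Is H7 still held to B7 at a second point, and how firmly does C6 hold it? At 75% of that stretch the energy is 4.2 kcal/mol, with H7-C6 at 1.14 Å (bond order 0.79), B7-H7 at 1.76 Å (0.12). The point at 75% of that stretch is not the path's end: its energy stands 31.4 kcal/mol above the minimum at the product end of the path. The step carries a -27.2 kcal/mol reaction energy in electronic energy between the minima at the two ends of the path at B3LYP-D3(BJ)/def2-SVP in the gas phase.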